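On seeing the two structures, the forecaster pictured a hydrogen that travels across a ring while the double bonds move round to make room for it. What can be read from the drawing itself? The reactant `FC(F)(F)O[C@H:8]1[CH:6]=[CH:2][CH:7]=[CH:1]C1` is a six-membered ring with two conjugated double bonds, and the product is `FC(F)(F)O[C:8]1=[CH:6][CH:2]=[CH:7][CH2:1]C1`. H8 sits on C8, the saturated carbon that also carries the trifluoromethoxy group. H8-C8 breaks and H8-C1 forms. C8-C6 rises to a double bond, C6-C2 drops to a single bond, C2-C7 rises to a double bond, and C7-C1 drops to a single bond.

From there the forecaster reasoned that the hydrogen would lie roughly midway between its two carbons at the saddle point. It expected the oxygen lone pair to begin overlapping with the developing pi system as C8 flattens, and it thought that this should bring the barrier somewhat below that of the plain parent ring. The forecaster argued that the trifluoromethyl group on the oxygen would blunt that help. It also expected the oxygen-bearing carbon to be better placed in the product, so the saddle point should lean a touch toward the reactant side. On that reasoning the breaking bond was expected to be the shorter of the two and the forming bond slightly longer. Both distances should nevertheless be close to each other and removed from their values in either minimum, so the forecaster judged the transition state to be central.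

What has to be known before any of this can be weighed? To begin with, whether a genuine saddle point for a moving hydrogen has been located. The optimised transition structure has a single imaginary frequency of 1584i cm-1. Which bond stretches in that mode? Here of the stretching of the two forming and breaking bonds in the imaginary mode, H8-C8 makes up 52%, and of the stretching of the two forming and breaking bonds in the imaginary mode, H8-C1 makes up 48%.

Next, where is the hydrogen? The starting point is H8-C8 at 1.10 Å at the reactant end of the path. In the saddle-point geometry the calculation finds H8-C8 at 1.51 Å at the transition state. On that distance, the forecast of 1.40 Å for H8-C8 was 0.11 Å too short, which counts as a hit. The other contact needs its own number, and the same geometry has H8-C1 at 1.51 Å. The forecast of 1.46 Å for H8-C1 was 0.05 Å too short, which counts as a hit. For reference, the finished bond is H8-C1 at 1.11 Å at the product end of the path.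

Distances alone say nothing about how much bonding remains, and a definition is needed here: by bond order is meant the Wiberg bond order in the IAO basis, by charge the IAO charge, at B3LYP-D3(BJ)/def2-SVP. The hydrogen keeps a bond order of 0.43 for H8-C8 at the transition state and has acquired a bond order of 0.43 for H8-C1. Expressed as progress, H8-C8 has made 54% of its change in bond order, while H8-C1 has made 46% of its change in bond order. What of the carbon skeleton? The ring bonds show a bond order of 1.35 for C8-C6, a bond order of 1.46 for C6-C2 and a bond order of 1.44 for C2-C7, with a bond order of 1.40 for C7-C1 completing the chain. As for the course of the path, along the path H8-C8 and H8-C1 change together. Taking the two bonds to hydrogen, on average the two forming and breaking bonds stand at 50% of their change in bond order at the transition state. Concerning the place of the saddle point, the blind forecast that the transition state would be central holds: this is a central transition state.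

How high is the climb, and by what convention is it counted? For what comes now, the level is M06-2X/def2-TZVP//B3LYP-D3(BJ)/def2-SVP in the gas phase and the energies are given in electronic energy, unless something else is named; a barrier is counted from the minimum at the reactant end of the path. The ends of the path are separated by a -2.4 kcal/mol reaction energy in electronic energy between the minima at the two ends of the path at M06-2X/def2-TZVP//B3LYP-D3(BJ)/def2-SVP in the gas phase. The shift of H8 from C8 to C1 comes with a barrier of 43.4 kcal/mol in electronic energy above the minimum at the reactant end of the path at M06-2X/def2-TZVP//B3LYP-D3(BJ)/def2-SVP in the gas phase. Set against that number, the blind forecast of 34.0 kcal/mol for the barrier in electronic energy above the minimum at the reactant end of the path at M06-2X/def2-TZVP//B3LYP-D3(BJ)/def2-SVP in the gas phase was 9.4 kcal/mol too low.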